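`C[C:4]1=[C:7](c2cccc([N+](=O)[O-])c2)[CH2:8][S:5](=O)(=O)[CH2:9]1>>C[C:4]([C:7](c1cccc([N+](=O)[O-])c1)=[CH2:8])=[CH2:9].O=[S:5]=O`

`C[C:4]1=[C:7](F)[CH2:8][S:5](=O)(=O)[CH2:9]1>>C[C:4]([C:7](F)=[CH2:8])=[CH2:9].O=[S:5]=O`

Each of the two reactions drawn here, read from left to right, is a cheletropic loss of sulfur dioxide from a 3-sulfolene to a diene.

Same core in both the 3-nitrophenyl member and the fluoro member: a five-membered ring of four carbons and one sulfur, with one ring double bond and a methyl group on that double bond. Going round the ring, C4 bears the methyl and is double-bonded to C7; C7 is joined to the methylene carbon C8, C8 to S5, S5 to the methylene carbon C9, and C9 back to C4. S5 carries two oxygens, each double-bonded, and both stay on it. The bond changes are the same in both members. C8-S5 and C9-S5 break, and no bond forms between atoms that were apart. As drawn, C8-C7 rises to a double bond, C4-C9 rises to a double bond and C7-C4 drops to a single bond. The products are sulfur dioxide, made of S5 and its two oxygens, and an open-chain diene with methylene ends at C8 and C9 and the methyl on C4.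

The one changed group is on C7. In the 3-nitrophenyl member, C7 is bonded to a carbon of a benzene ring, with the nitro group meta to that bond. In the fluoro member, C7 is bonded directly to fluorine. Either way, the group sits on an atom with two bonds that change order, right next to C8, one end of a breaking bond. It stays on C7 in the diene.

No lower barrier is named where the two lie within 1.0 kcal/mol; the kind of energy and the medium stay the same throughout: electronic energy, in the gas phase; the zero of both barriers is the reactant at its lowest located minimum; both levels use one set of geometries, optimised at B3LYP-D3(BJ)/def2-SVP.

At B3LYP/def2-SVP, the 3-nitrophenyl member has a barrier of 21.3 kcal/mol and the fluoro member one of 19.9 kcal/mol, a gap of 1.4 kcal/mol with the fluoro member as the lower.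

At B3LYP-D3(BJ)/def2-SVP the calculation gives 20.3 kcal/mol for the 3-nitrophenyl member and 20.0 kcal/mol for the fluoro member: the two lie 0.3 kcal/mol apart, too close to call.

Going from B3LYP/def2-SVP to B3LYP-D3(BJ)/def2-SVP, the barrier of the 3-nitrophenyl member moves by -1.0 kcal/mol, that of the fluoro member by +0.1 kcal/mol; the gap between the two, counted as the fluoro member's barrier less the 3-nitrophenyl member's, changes from -1.4 kcal/mol to -0.3 kcal/mol, by 1.1 kcal/mol.

Across 397 counted pairs of 293 reactions in this class, 0.7 kcal/mol is the median size of a barrier's move and 0.5 kcal/mol that of a gap's; eight of ten gaps move by 1.1 kcal/mol or less; among the 246 pairs with a called gap at B3LYP/def2-SVP the order is the same at B3LYP-D3(BJ)/def2-SVP for 192, the other way round for none and too close to call for 54; the count takes in this pair too.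

Where a further pair of the class comes in, what the gap is at B3LYP/def2-SVP serves as the estimate at B3LYP-D3(BJ)/def2-SVP, and eight of ten stay within 1.1 kcal/mol of that; against a gap's 0.5 kcal/mol, a barrier's own median move is 0.7 kcal/mol: more, but not twice as much; these numbers are on the change of level alone, not on how true either level is.

With 1.1 kcal/mol, the move of this pair's gap lies within the allowance of 1.1 kcal/mol; the order of the two is called at B3LYP/def2-SVP and too close to call at B3LYP-D3(BJ)/def2-SVP.

How often such an estimate holds was counted on some computed cases of the class; for further cases it may hold less often.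

With the geometries unchanged, a better level, ωB97M-V/def2-TZVP, gives barriers of 34.7 kcal/mol for the 3-nitrophenyl member and 33.9 kcal/mol for the fluoro member.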